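What does the step `COc1cccc([C:6]2=[CH:3][CH2:9][S:4](=O)(=O)[C@@H:1]2C)c1>>COc1cccc(/[C:6]([CH:3]=[CH2:9])=[CH:1]/C)c1.O=[S:4]=O` do to its bonds, how high is its barrier, and how do the two bonds to sulfur change along the path?

Start with the groups on the reacting atoms. C1 carries a methyl group and one hydrogen, and it is bonded to S4 and to C6. C6 carries the aryl ring, a benzene ring with a methoxy group in the meta position, and it is doubly bonded to C3. C3 carries one hydrogen and is bonded to C9. C9 is a methylene with no further substituent, and it closes the ring at S4. S4 carries two oxygen atoms. The ring of `COc1cccc(C2=CCS(=O)(=O)[C@@H]2C)c1` has five members.

Comparing the two sides of the reaction, C9-S4 and C1-S4 break, so S4 leaves the carbon skeleton with both its oxygen atoms and appears as `O=S=O`. C9-C3 rises to a double bond, C6-C1 rises to a double bond, and C3-C6 drops to a single bond. The aryl ring, the methoxy group and the methyl group stay as drawn, and the carbon skeleton ends as the diene `C=C/C(=C\C)c1cccc(OC)c1`.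

The step drawn here, read from left to right, is a cheletropic loss of sulfur dioxide from a 3-sulfolene to a diene.

What would the structures alone lead one to expect? The forecaster reasoned that the step would pass through a single transition state with no intermediate, and that the path would run in one stage. The forecaster expected the two carbon-sulfur bonds to stretch at different rates, with C1-S4 well ahead of C9-S4 and C9-S4 catching up only behind the transition state. Stretching C1-S4 should develop partial allylic character over C1, C6 and C3. That developing system, the forecaster thought, should draw help from the alkyl group on C1 and from conjugation with the aryl ring at C6, though the latter is probably a mistake, since C6 is the middle carbon of that allyl unit, where conjugation helps little. The forecaster mistakenly judged that the bond from the unsubstituted methylene C9 to sulfur would have no comparable help; in fact, stretching it would develop allylic character over C9, C3 and C6, with the aryl ring conjugated at one end. The height of the barrier was thought to come from the two strong bonds to sulfur that would have to break against the gain of conjugation. The forecaster assumed that the alkyl and aryl groups on the ring would lower it a little below the unsubstituted case. The forecaster pictured both carbon-sulfur bonds as lengthened at the transition state and the diene as not yet planar or fully conjugated, and it concluded that this transition state would be central.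

Now to the calculation. The level is B3LYP-D3(BJ)/def2-SVP in the gas phase and the energies are given in electronic energy, unless something else is named; a barrier is counted from the minimum at the reactant end of the path. Charges are IAO charges and bond orders are Wiberg bond orders in the IAO basis.

The blind forecast that the path would run in one stage holds: the path has a single stage.

Follow that path from the reactant end. The atoms to watch are S4, C9 and C1. 2% into the stretch of the path in which the bonds change, the electronic energy at B3LYP-D3(BJ)/def2-SVP in the gas phase stands at 8.6 kcal/mol above the minimum at the reactant end of the path; C9-S4 is 1.89 Å long (bond order 0.70), C1-S4 is 1.87 Å long (0.70).

How high is the top of the climb? The calculation gives a barrier of 23.7 kcal/mol in electronic energy above the minimum at the reactant end of the path at B3LYP-D3(BJ)/def2-SVP in the gas phase. Beside it stands a barrier of 37.9 kcal/mol in electronic energy above the minimum at the reactant end of the path at ωB97M-V/def2-TZVP//B3LYP-D3(BJ)/def2-SVP in the gas phase. On the height of the climb, the blind forecast of 29.0 kcal/mol for the barrier in electronic energy above the minimum at the reactant end of the path at B3LYP-D3(BJ)/def2-SVP in the gas phase lies 5.3 kcal/mol over the calculated value.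

Where does the transition state lie? The transition state comes at 50% of the stretch of the path in which the bonds change. The blind forecast that the transition state would be central holds: judged by how far the bond changes have come, the transition state is central.

The next thing to look at is the pair of bonds to sulfur at that point. 50% into the stretch of the path in which the bonds change, the electronic energy at B3LYP-D3(BJ)/def2-SVP in the gas phase stands at 23.7 kcal/mol above the minimum at the reactant end of the path; C9-S4 is 2.46 Å long (bond order 0.28), C1-S4 is 2.21 Å long (0.40). The point at 50% of that stretch is not the path's end: its energy stands 19.7 kcal/mol above the minimum at the product end of the path. The calculation finds a reaction energy of 4.0 kcal/mol in electronic energy between the minima at the two ends of the path at B3LYP-D3(BJ)/def2-SVP in the gas phase.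

Do the two bonds to sulfur change together or one after the other? C9-S4 reaches half of its change at 41% of the stretch of the path in which the bonds change. C1-S4 reaches half of its change at 52% of that stretch. As for the sequence, the blind forecast that C1-S4 would change before C9-S4 along the path has the numbers leaning against it: they put C9-S4 ahead, though not by enough on every measure for a firm call. This step's reaction energy is better taken from ωB97M-V/def2-TZVP, which on the same geometries gives +16.0 kcal/mol.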